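Which bonds change when this ketene meets this methylcyclopropene?

Start with the groups at the reacting atoms in the drawing: `C[CH:3]=[C:4]=O.C[C:5]1=[CH:1]C1>>C[C@H:3]1[C:4](=O)[C@H:1]2C[C@@:5]12C`. The step drawn here, read from left to right, is a [2+2] cycloaddition of a ketene with an alkene to a cyclobutanone. In methylketene, C3 carries a methyl group and one hydrogen, and its double-bonded neighbour C4 carries the oxygen. In the methylcyclopropene, C1 and C5 share the double bond inside a three-membered ring whose third member is a methylene carbon; C5 carries a methyl group and C1 one hydrogen. Two bonds form: C3-C5 joins the two methyl-bearing carbons, and C4-C1 joins the carbonyl carbon to the hydrogen-bearing ring carbon. C3-C4 drops to a single bond, and C1-C5 drops to a single bond. The product has a four-membered ring of C3, C4, C1 and C5, with a ketone at C4, and this ring shares C1-C5 with the three-membered ring.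

The level is B3LYP-D3(BJ)/def2-SVP throughout, and the kind of energy is electronic; the structures are the gas-phase ones throughout, and a solvent model is laid on them in single-point calculations; each barrier stands above the separated molecules. This step's barrier stands at 10.6 kcal/mol in the gas phase and at 7.1 kcal/mol in a conductor-like polarizable continuum model of acetonitrile, and the shift is -3.5 kcal/mol. Among the steps counted for the class, 72 in all, the median of the shifts is -3.5 kcal/mol, and -5.8 kcal/mol to -1.8 kcal/mol is the span of eight in ten; this step is one of the counted; it lies within that span. With a further step of the class in view, its barrier in the gas phase less 3.5 kcal/mol stands for the one in the conductor-like model of acetonitrile, the margin being 2.3 kcal/mol, the farthest that the span runs from its median; that margin is on the change of medium alone; with 2.3 kcal/mol of margin on 3.5 kcal/mol, eight cases of ten share the sign of the shift, while its size runs from -5.8 kcal/mol to -1.8 kcal/mol. Put to this step, the rule gives 10.6 kcal/mol less 3.5 kcal/mol, or 7.1 kcal/mol: to the tenth the barrier computed in the conductor-like model of acetonitrile; had nothing been taken off, 3.5 kcal/mol would lie between the two.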